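Question: for the fragmentation `[H]/[N:8]=[C:6](\OC)[CH2:5][CH:1](C)[CH3:2]>>C[CH:1]=[CH2:2].CO[C:6]([NH2:8])=[CH2:5]`, how does the computed barrier differ between the levels applied to one set of optimised structures?

At the saddle point the reacting atoms form a ring of six: N8, C6, C5, C1, C2 and H2. The ring can be read off the reactant `[H]/[N:8]=[C:6](\OC)[CH2:5][CH:1](C)[CH3:2]`. The imine nitrogen N8 is doubly bonded to C6, which carries the methoxy group and the methylene C5. C5 is bonded to C1, and C1 holds a methyl group whose carbon is C2 and one of whose hydrogens is H2. Within this ring one bond forms and two bonds break. N8-H2 forms, C2-H2 breaks, and C1-C5 breaks. In the drawn structures C1-C2 rises to a double bond, C5-C6 rises to a double bond, and C6-N8 drops to a single bond. The fragments are propene, `C=CC`, and `[CH2:5]=[C:6]([NH2:8])OC`, in which N8 has become an amino nitrogen.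

The saddle point and the minima on both sides of it were optimised at B3LYP-D3(BJ)/def2-SVP in the gas phase. Each of the two other levels enters as single points on those structures. How high is the barrier, and what does each change of level do to it?

A convention comes before any energy: what follows is electronic energy at B3LYP-D3(BJ)/def2-SVP in the gas phase wherever nothing else is named, with each barrier counted from the minimum at the reactant end of the path.

The shifts are taken one level after the other. For the step to propene, in electronic energy in the gas phase, the change from B3LYP-D3(BJ)/def2-SVP to M06-2X/def2-TZVP//B3LYP-D3(BJ)/def2-SVP raises the barrier, counted from the minimum at the reactant end of the path, by 4.6 kcal/mol. For the same step, in electronic energy in the gas phase, the change from B3LYP-D3(BJ)/def2-SVP to ωB97M-V/def2-TZVP//B3LYP-D3(BJ)/def2-SVP raises the barrier, counted from the minimum at the reactant end of the path, by 6.3 kcal/mol.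

Next come the barriers themselves, in the same order of levels: with the saddle point and the minima on both sides kept as optimised at B3LYP-D3(BJ)/def2-SVP, the barrier in electronic energy above the minimum at the reactant end of the path in the gas phase comes to 50.5 kcal/mol at B3LYP-D3(BJ)/def2-SVP, 55.0 kcal/mol at M06-2X/def2-TZVP and 56.8 kcal/mol at ωB97M-V/def2-TZVP.

What is the energy change between the two ends of the path? At the geometry's own level the fragmentation has a 26.2 kcal/mol reaction energy in electronic energy between the minima at the two ends of the path at B3LYP-D3(BJ)/def2-SVP in the gas phase. The second level in the order assigns it a 24.6 kcal/mol reaction energy in electronic energy between the minima at the two ends of the path at M06-2X/def2-TZVP//B3LYP-D3(BJ)/def2-SVP in the gas phase. The third level yields a 25.6 kcal/mol reaction energy in electronic energy between the minima at the two ends of the path at ωB97M-V/def2-TZVP//B3LYP-D3(BJ)/def2-SVP in the gas phase.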